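The dimethoxymethyl member is drawn as `COC(OC)[CH2:6][OH:9].CC(C)[CH:4]=[O:8]>>COC(OC)[CH:6]=[O:9].CC(C)[CH2:4][OH:8]`, and the 4-bromophenyl member as `Brc1ccc([CH2:6][OH:9])cc1.CC(C)[CH:4]=[O:8]>>Brc1ccc([CH:6]=[O:9])cc1.CC(C)[CH2:4][OH:8]`. Each of the two reactions drawn here, read from left to right, is an uncatalysed transfer of two hydrogens from an alcohol to a carbonyl group. The carbonyl partner is the same aldehyde in the dimethoxymethyl member and the 4-bromophenyl member: C4 carries one hydrogen and an isopropyl group and is double-bonded to O8. The other partner in each member is a primary alcohol, in which C6 carries two hydrogens, one of them H6, and the hydroxyl oxygen O9, which bears H9. In both members the H6-C4 and H9-O8 bonds form, and the H6-C6 and O9-H9 bonds break. C6-O9 rises to a double bond, and C4-O8 drops to a single bond. The one group that is changed is the remaining substituent on C6, so it stands directly on a reacting atom. In the dimethoxymethyl member, this substituent is a carbon bearing one hydrogen and two methoxy groups. In the 4-bromophenyl member, it is a six-membered benzene ring joined to C6 through one ring carbon, with bromine at the para position. Each member gives an aldehyde that keeps its group on C6. The second product of each is the same primary alcohol, with the former H6 on C4 and the former H9 on O8. The two barriers have one kind of zero: the separated molecules; every barrier below is an electronic energy in the gas phase; a gap is called only where it is larger than 1.0 kcal/mol; each structure is the one optimised at B3LYP-D3(BJ)/def2-SVP, whatever the level of its energy. The barriers at B3LYP-D3(BJ)/def2-SVP are 20.6 kcal/mol for the dimethoxymethyl member and 16.3 kcal/mol for the 4-bromophenyl member: the 4-bromophenyl member has the lower one, by 4.3 kcal/mol. At ωB97M-V/def2-TZVP one finds a barrier of 29.1 kcal/mol for the dimethoxymethyl member and of 25.4 kcal/mol for the 4-bromophenyl member; the 4-bromophenyl member's is the lower by 3.7 kcal/mol. Between B3LYP-D3(BJ)/def2-SVP and ωB97M-V/def2-TZVP the two barriers move by +8.5 kcal/mol (the dimethoxymethyl member) and +9.1 kcal/mol (the 4-bromophenyl member); the 4-bromophenyl member's barrier less the dimethoxymethyl member's makes a gap of -4.3 kcal/mol before the change and of -3.7 kcal/mol after, a move of 0.6 kcal/mol. For the 250 pairs counted in this class, which 226 reactions make up, the sizes of the moves have these medians: 9.1 kcal/mol for a barrier, 0.4 kcal/mol for a gap; for eight of ten gaps the move is 0.8 kcal/mol or less; of the 136 pairs whose gap is called at B3LYP-D3(BJ)/def2-SVP, the order is kept at ωB97M-V/def2-TZVP by 101, turned round by none and too close to call for 35; this pair is among those counted. As for a further pair of this class, the gap at ωB97M-V/def2-TZVP is estimated as the gap at B3LYP-D3(BJ)/def2-SVP, plus or minus 0.8 kcal/mol in eight cases of ten; a single barrier is another matter: its median move, 9.1 kcal/mol, is at least twice the gap's, 0.4 kcal/mol; how true either level is lies outside these numbers. Worked on this pair: a move of 0.6 kcal/mol, within the 0.8 kcal/mol that eight of ten keep; the pair's order holds: the 4-bromophenyl member has the lower barrier at B3LYP-D3(BJ)/def2-SVP and at ωB97M-V/def2-TZVP.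

How often such an estimate holds was counted on some computed cases of the class; for further cases it may hold less often.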